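How high is the barrier of this step at rhodium? An answer starts from the drawing and from what sits on the metal.

`[Rh+2:4]<-1<-2<-3<-4(<-[n:1]5c(cc(cc5-c5oc(c[cH:5]5)C)-c5ccoc5)-c5ccc(Cl)s5)(<-[c]5([c-]4(C)[c]3([c]2([c]51C)C)C)C)[O:6]C(C)=[O:3]>>[Rh+2:4]<-1<-2<-3<-45(<-[c]6(C)[c]1(C)[c-]4(C)[c]2(C)[c]36C)(<-[n:1]1c(-c2[c:5]5cc(C)o2)cc(cc1-c1sc(Cl)cc1)-c1ccoc1)<-[O:6]=C(C)[OH:3]`

As drawn, the step is a metalation of an aromatic carbon by rhodium, with the proton passed to a bound carboxylate. In the drawing Rh4-C5 and H5-O3 form while C5-H5 breaks. The source of both geometries and energies is a neural network potential, OrbMol v2. At the start Rh4 bears pentamethylcyclopentadienyl and acetate. O6 is the acetate oxygen on Rh4, and O3 is its free oxygen. The third ligand is a pyridine, bonded to Rh4 through N1. The two ring carbons next to N1 carry a methylfuran and a chlorothienyl group, and the carbon opposite N1 carries a further furan ring. C5 belongs to the methylfuran, next to the carbon attached to the pyridine, and it holds H5. The drawing leaves it out, but at the start C5 is in contact with Rh4. In the end form, Rh4, N1, two linking carbons and C5 make a five-membered ring, and acetic acid stays on Rh4 through O6. The system bears a single positive charge in all, and the counterion was left out.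

The forecaster, given the kind of step, the drawing and a short note on the start but no number, took O3 as the internal base and reasoned that, with C5 already touching Rh4, most of the cost of bringing the arene to the metal had been paid. It judged that only a short proton transfer remained, through a six-membered arrangement of Rh4, C5, H5, O3, the acetate carbon and O6. It thought the electron-rich furan, helped a little by its ring methyl, should hold the cationic metal well. It allowed some cost for tilting the furan to aim H5 at O3, for a little strain in the five-membered metallacycle, and for mild crowding from the ring methyls and the substituted pyridine, while it gave the chlorothienyl group little direct effect, mistaking it for a distant group although it sits on a carbon next to the metal-bound N1. Because the transfer stayed within one molecule and the charge stayed spread out, it foresaw a modest barrier from this pre-organised form. It pictured the transition state as central to slightly late, with the bond from Rh4 to C5 nearly formed and H5 shared with O3.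

The calculation comes next, energies first. OrbMol v2 approximates ωB97M-V/def2-TZVPD, and a small network trained at this level on similar steps corrected its electronic energies. The barrier is counted from the form with a free carboxylate arm, not from the chelate. Energies are gas-phase electronic energy, counted from the first minimum. The computation finds a barrier of 13.9 kcal/mol. The barrier belongs to one starting conformer. The guess of 9.0 kcal/mol for the barrier came out 4.9 kcal/mol too low. The end lies at 0.2 kcal/mol against the start, which counts as level. The electronic energies hold no zero-point energy, while a hydrogen moves in this step.

The geometry follows, bond by bond, with each forecast distance judged in turn. Rh4-C5 runs from 2.56 Å in the first minimum to 2.21 Å in the transition state and to 2.03 Å in the second minimum. The guess for Rh4-C5 in the transition structure, 2.17 Å, lay 0.04 Å too short. In the first minimum C5-H5 is 1.07 Å, at the transition state 1.34 Å. On C5-H5 in the transition state the forecaster named 1.35 Å, which is 0.01 Å too long. H5-O3 runs from 1.29 Å at the saddle to 0.99 Å in the second minimum. At the transition state the angle C5-H5-O3 comes to 169°. The angles at the metal come after the proton's path. At the saddle point the angle N1-Rh4-C5 is 80°, in the second minimum 79°. The angle O6-Rh4-C5 is 96° in the transition structure. The two remaining ligand bonds complete the picture. Rh4-O6 moves from 2.07 Å through 2.12 Å at the saddle point to 2.19 Å. Rh4-N1 passes from 2.18 Å through 2.19 Å at the saddle point to 2.22 Å. The answer closes with its limits. The remaining steps of the cycle were left out.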